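Seeing an allyl group hung through oxygen on a carbon that also carries a terminal methylene and a dimethylamino group, the forecaster thought of a sigmatropic shift around six atoms. The starting material is `CC/[CH:7]=[CH:2]/[CH2:3][O:5][C:8](N(C)C)=[CH2:6]` and the product is the amide `CC[C@H:7]([CH2:6][C:8](N(C)C)=[O:5])[CH:2]=[CH2:3]`. As drawn, C6-C7 forms and O5-C3 breaks. C8-O5 rises to a double bond and C6-C8 drops to a single bond. On the allyl side C3-C2 rises to a double bond and C2-C7 drops to a single bond. The path asked about is the boat arrangement of the ring of six reacting atoms.

The forecaster reasoned that the dimethylamino group on C8 would push electrons into the vinyl unit and would steady positive character at C8 as the bond from oxygen to C3 lets go. It reasoned that this should bring the barrier under that of a plain allyl vinyl ether. The boat was expected to cost extra energy over a chair, from eclipsing around the ring and, mistakenly, from contact between the two methylene ends; the methylenes C3 and C6 lie diagonally apart, and the boat's extra contact is between C2 and C8. The forecaster argued that the barrier should therefore be the chair estimate plus that penalty. For the geometry, the forecaster pictured a transition state in which the parting carbon-oxygen bond would be long while the new carbon-carbon contact would still be rather long. The forecaster inferred that, because the amide product should be strongly favoured in energy, the transition state should come early.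

Now to the optimised saddle point, which carries a single imaginary frequency of 415i cm-1. The new carbon-carbon contact comes out with C6-C7 at 2.48 Å at the transition state, against C6-C7 at 1.55 Å at the product end of the path. The blind forecast of 2.30 Å for C6-C7 at the transition state is 0.18 Å shorter than the calculated value. The bond from oxygen to the allyl carbon starts with O5-C3 at 1.43 Å at the reactant end of the path, and the saddle point has O5-C3 at 1.91 Å at the transition state. On this second distance, the forecast of 2.00 Å for O5-C3 is 0.09 Å longer than the calculated value and counts as a hit.

The height of the hill is the next question, and it needs a convention: what follows is electronic energy at ωB97M-V/def2-TZVP on geometries from B3LYP-D3(BJ)/def2-SVP in the gas phase wherever nothing else is named, with each barrier counted from the reactant at its lowest located minimum. The product side is given a reaction energy of -31.4 kcal/mol in electronic energy between the separate, relaxed molecules of the two sides at ωB97M-V/def2-TZVP//B3LYP-D3(BJ)/def2-SVP in the gas phase. A polar medium was tried as well: going from the gas phase to the SMD (solvation model based on density) continuum model of acetonitrile at B3LYP-D3(BJ)/def2-SVP, in electronic energy, moves the barrier, counted from the reactant at its lowest located minimum, by 0.0 kcal/mol, which counts as about the same. The choice of functional was also tested on the same structures, and one of the alternatives gives a barrier in electronic energy above the reactant at its lowest located minimum at B3LYP-D3(BJ)/def2-TZVP//B3LYP-D3(BJ)/def2-SVP in the gas phase that comes to 21.0 kcal/mol. Another gives a barrier in electronic energy above the reactant at its lowest located minimum at M06-2X/def2-TZVP//B3LYP-D3(BJ)/def2-SVP in the gas phase that comes to 29.4 kcal/mol. The reference method returns a barrier in electronic energy above the reactant at its lowest located minimum at ωB97M-V/def2-TZVP//B3LYP-D3(BJ)/def2-SVP in the gas phase that comes to 28.0 kcal/mol. The blind forecast of 26.0 kcal/mol for the barrier in electronic energy above the reactant at its lowest located minimum at ωB97M-V/def2-TZVP//B3LYP-D3(BJ)/def2-SVP in the gas phase lies 2.0 kcal/mol under the calculated value and counts as a hit.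

What remains is how far along the saddle point sits between the two ends. A word on definitions: bond orders are Wiberg bond orders in the IAO basis and charges are IAO charges, at B3LYP-D3(BJ)/def2-SVP. The saddle point shows a C6-C7 bond order of 0.27 at the transition state and an O5-C3 bond order of 0.45. Counted as progress, C6-C7 has made 28% of its change in bond order, and O5-C3 has made 52% of its change in bond order. For the pair, the two forming and breaking bonds have made 40% of their change in bond order on average. The calculation also finds a synchronicity of 0.70 at the transition state. As for the place of the saddle point, the blind forecast that the transition state would be early does not hold: this is a central transition state.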